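Student: What happens when this aryl radical meets the allyl group on its own ether oxygen?

Tutor: How close does the radical carbon have to come to the allyl group at the transition state, and what does the step cost? Begin with the drawing: `Clc1cc(c[c:3]c1OC[CH:4]=[CH2:2])C(n1ccc2c1nccc2)=O>>c1n(c2ncccc2c1)C(c1cc(Cl)c2OC[CH:4][CH2:2][c:3]2c1)=O`

On the left, C3 is the ring carbon with the unpaired electron, and it stands next to the ring carbon that bears the oxygen. That oxygen carries a methylene group, which is bonded to C4, and C4 is double-bonded to the terminal carbon C2. The chlorine sits on the other neighbour of the oxygen-bearing carbon, and the same ring also carries a carbonyl group, joined to a fused bicyclic unit through a ring nitrogen. On the right, C3 is bonded to C2, and the unpaired electron sits on C4.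

In kind, the step is an attack of an aryl radical on an allyl group that closes a six-membered ring.

C2-C3 forms, and C2-C4 falls to a single bond. How far apart are C2 and C3 at the saddle? And what does C2-C4 look like there?

The calculation yields C2-C3 at 2.32 Å at the saddle point, beside C2-C4 of length 1.34 Å in the transition structure. For comparison, the optimised reactant has C2-C4 measuring 1.32 Å at the path's start. The product side shows C2-C3 at 1.51 Å in the path's last minimum, beside C2-C4 of length 1.48 Å at the path's end.

Now for the cost: the zero is the path's first minimum, in gas-phase free energy (Grimme's treatment of low modes, 1 atm and 298 K).

A neural network potential named OrbMol v2 gave the coordinates and energies.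

The ring closure has an 8.1 kcal/mol barrier. And where does the step finish? The computed step has a reaction energy that comes to -37.2 kcal/mol between the minima at either end. The barrier rests on one initial conformer. The potential aims to copy ωB97M-V with def2-TZVPD.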